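`CCC[C:6]1=[CH:8][S:7][C:9](C)(C)[CH:2]=[CH:3]1`

Two methyl groups sit on C9, the saturated ring carbon bonded to S7 and C2, and a propyl chain sits on C6, the ring carbon bonded to C8 and C3, in the six-membered ring of `CCCC1=CSC(C)(C)C=C1`. The step is drawn as `CCC[C:6]1=[CH:8][S:7][C:9](C)(C)[CH:2]=[CH:3]1>>CCC/[C:6]([CH:8]=[S:7])=[CH:3]/[CH:2]=[C:9](C)C`. As drawn, from left to right, this step is a six-electron ring opening of a 2H-thiopyran, in which the bond from sulfur to the saturated ring carbon breaks, to an open-chain thiocarbonyl compound with a cis middle double bond. In the drawing S7-C9 breaks, S7-C8 rises to a double bond, C9-C2 rises to a double bond and C3-C6 rises to a double bond, while C2-C3 drops to a single bond and C6-C8 drops to a single bond. In the open chain S7 sits on C8 as the sulfur of a thiocarbonyl group, C9 keeps both methyl groups and the propyl chain stays on C6.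

From these structures one would expect a single concerted shift of six electrons with one transition state and no intermediate. The forecaster thought the new carbon-sulfur pi bond would be weak and poorly overlapping. The forecaster reasoned that the open chain should therefore lie uphill of the closed ring. It concluded that the transition state should be late and should resemble the product in the stretching of S7-C9 and the reorganization of the pi bonds. The forecaster thought that the methyl groups on C9 should help by weakening S7-C9 and by stabilising the new C2-C9 double bond, and that the weak thiocarbonyl should hurt. The forecaster reasoned from these two influences to a figure for the barrier.

Following the path calls for two conventions. The setting, unless another is named: electronic energy, B3LYP-D3(BJ)/def2-SVP, the gas phase, with a barrier measured from the minimum at the reactant end of the path. Charges are IAO charges and bond orders are Wiberg bond orders in the IAO basis.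

The bond to watch is S7-C9. 1% of the way along the stretch of the path in which the bonds change, the electronic energy at B3LYP-D3(BJ)/def2-SVP in the gas phase lies 5.2 kcal/mol above the minimum at the reactant end of the path; S7-C9 measures 2.00 Å (bond order 0.90).

Where along this stretch does the transition state lie? The transition state comes at 70% of the stretch of the path in which the bonds change. The blind forecast that the transition state would be late holds: judged by how far the bond change has come at the transition state, 74% (under 40% early, over 60% late), the transition state is late; the per cent of the stretch says where it lies on the way, which is another measure.

How high is the transition state? The calculation gives a barrier that comes to 32.1 kcal/mol above the minimum at the reactant end of the path, in electronic energy at ωB97M-V/def2-TZVP//B3LYP-D3(BJ)/def2-SVP in the gas phase. Beside it stands a barrier that comes to 23.8 kcal/mol above the minimum at the reactant end of the path, in electronic energy at B3LYP-D3(BJ)/def2-SVP in the gas phase. The blind forecast of 32.0 kcal/mol for the barrier in electronic energy above the minimum at the reactant end of the path at B3LYP-D3(BJ)/def2-SVP in the gas phase came out 8.2 kcal/mol too high.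

The atoms to look at here are S7 and C9. 75% of the way along the stretch of the path in which the bonds change, the electronic energy at B3LYP-D3(BJ)/def2-SVP in the gas phase lies 23.8 kcal/mol above the minimum at the reactant end of the path; S7-C9 measures 2.68 Å (bond order 0.23). The point at 75% of that stretch is not the path's end: its energy stands 5.1 kcal/mol above the minimum at the product end of the path. The step carries a reaction energy that comes to 18.7 kcal/mol between the minima at the two ends of the path, in electronic energy at B3LYP-D3(BJ)/def2-SVP in the gas phase. The blind forecast that the path would run in one stage holds: the path runs in one stage.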